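`CC[C@H:7]([CH2:3]C(F)(F)F)[O:1][C:9](SC)=[S:4]>>CC/[CH:7]=[CH:3]/C(F)(F)F.CS[C:9](=[O:1])[SH:4]`

`CC[C@@H:7]([CH2:3]C1OCCO1)[O:1][C:9](SC)=[S:4]>>CC/[CH:7]=[CH:3]/C1OCCO1.CS[C:9](=[O:1])[SH:4]`

The two reactions drawn here belong to one class: read from left to right, each is a Chugaev elimination.

The group on C3 is the change: a trifluoromethyl group in the trifluoromethyl member, and a five-membered ring with two oxygens in the 1,3-dioxolan-2-yl member, joined to C3 through the ring carbon between those oxygens. Each reactant is a xanthate ester of a secondary alcohol. C7 carries an ethyl group, a hydrogen, O1 and C3; O1 links C7 to C9; C9 carries a double bond to S4 and a sulfur with a methyl group on it. C3 is a methylene carbon, and H3 is one of its hydrogens. In both members the H3-S4 bond forms, while H3-C3 and C7-O1 break, and the reacting atoms H3, C3, C7, O1, C9 and S4 form a ring of six atoms at the transition state. C3-C7 rises to a double bond, O1-C9 rises to a double bond, and C9-S4 drops to a single bond. The changed group sits directly on C3, an atom that loses its bond to H3. Each member gives two products: an alkene, trans as drawn, with the ethyl group on C7 and the changed group on C3, and one small sulfur compound, in which C9 holds O1 by a double bond, the methyl-bearing sulfur, and S4 with the former H3 on it.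

The energies in both media rest on the geometries optimised in the gas phase; the zero of both barriers is the reactant at its lowest located minimum; the kind of energy and the level stay the same throughout: electronic energy, at B3LYP-D3(BJ)/def2-SVP; no lower barrier is named where the two lie within 1.0 kcal/mol.

In the gas phase the calculation gives 37.4 kcal/mol for the trifluoromethyl member and 32.6 kcal/mol for the 1,3-dioxolan-2-yl member; the gap is 4.8 kcal/mol, and the lower barrier is the 1,3-dioxolan-2-yl member's.

The trifluoromethyl member comes to a barrier of 36.4 kcal/mol in a conductor-like polarizable continuum model of acetonitrile, the 1,3-dioxolan-2-yl member to one of 31.1 kcal/mol; the 1,3-dioxolan-2-yl member's is the lower by 5.3 kcal/mol.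

Between the gas phase and the conductor-like model of acetonitrile the two barriers move by -1.0 kcal/mol (the trifluoromethyl member) and -1.5 kcal/mol (the 1,3-dioxolan-2-yl member); with its sign, as the 1,3-dioxolan-2-yl member's barrier less the trifluoromethyl member's, the gap reads -4.8 kcal/mol and then -5.3 kcal/mol: a move of 0.5 kcal/mol.

Across 119 counted pairs of 134 reactions in this class, barriers move by 1.5 kcal/mol in the median, gaps by 0.6 kcal/mol, each taken without its sign; in eight of ten pairs the gap moves by 1.4 kcal/mol at most; taken over the 86 pairs whose gap is called in the gas phase: the same order in the conductor-like model of acetonitrile in 74, the other order in none, too close to call in 12; the class's count takes in this pair too.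

Should a further pair of this class come up, what the gap is in the gas phase serves as the estimate in the conductor-like model of acetonitrile, and eight of ten stay within 1.4 kcal/mol of that; against a gap's 0.6 kcal/mol, a barrier's own median move is 1.5 kcal/mol: twice as much or more; none of these numbers says how accurate the continuum model is.

For this pair the gap's move is 0.5 kcal/mol: within the 1.4 kcal/mol that covers eight cases of ten; and the order stands: the lower barrier is the 1,3-dioxolan-2-yl member's in the gas phase and in the conductor-like model of acetonitrile.

How often such an estimate holds was counted on some computed cases of the class; for further cases it may hold less often.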